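How high is the climb in `C/[C:3]([CH3:4])=[C:8](\C)[N-:2][N+:10]#[C:9]c1ccc([N+](=O)[O-])cc1>>C[C:3](=[CH2:4])/[C:8](C)=[N:2]\[N:10]=[CH:9]\c1ccc([N+](=O)[O-])cc1`, and where does H4 stand at the top of it?

As drawn, from left to right, this step is a [1,6] shift of hydrogen from a methyl group, cis to the dipole on the far carbon of the vinyl group, to the nitrile carbon of an N-vinyl nitrile imine, giving an azine. This shift is one of two rival steps of this nitrile imine, and this calculation does not show it to beat the other, ring closure to a 4H-pyrazole.

Read the left side. C9 carries the benzene ring with its nitro group and is triply bonded to N10, the atom with the formal plus charge. N10 is bonded to N2, the atom with the formal minus charge, and N2 is bonded to C8. C8 carries a methyl group and is double-bonded to C3. C3 carries two methyl groups, and C4 is one of them, holding H4. On the right side, the former H4 sits on C9. One bond forms, H4-C9, and one breaks, H4-C4. The rest is redrawn along the chain: C4-C3 rises to a double bond, C3-C8 drops to a single bond, C8-N2 rises to a double bond, and N10-C9 goes from triple to double.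

Open questions: how long are the two bonds to H4 at the saddle point? Which of them has come further? What happens along the chain meanwhile? What charge does H4 carry on the trip?

Lengths next. H4 begins with an H4-C4 distance of 1.11 Å at the reactant end of the path, and the product has an H4-C9 distance of 1.10 Å at the product end of the path. The optimised saddle point has H4-C9 at 1.41 Å and H4-C4 at 1.32 Å at the transition state.

By bond order is meant the Wiberg bond order in the IAO basis, by charge the IAO charge, at B3LYP-D3(BJ)/def2-SVP. The two bonds to H4 show a bond order of 0.40 for H4-C9 at the transition state and a bond order of 0.52 for H4-C4. H4-C9 has covered 43% of the way to its product bond order, and H4-C4 has covered 45% of the way to its product bond order. At the transition state, H4-C4 and H4-C9 are about equally far along, and on average the two forming and breaking bonds stand at 44% of their change in bond order at the transition state. The saddle point is central, and the path runs in one stage.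

Along the carbon end of the chain, the structure has a bond order of 1.26 for C4-C3 at the transition state and a bond order of 1.46 for C3-C8. At the nitrogen end, it has a bond order of 1.29 for C8-N2 and a bond order of 1.89 for N10-C9.

H4 itself holds 0.12 e on H4 at the reactant end of the path and 0.12 e on H4 at the transition state.

Now the cost. Unless something else is named, barriers are counted from the reactant at its lowest located minimum and given in free energy (harmonic, 1 M), in the gas phase, at B3LYP-D3(BJ)/def2-TZVP//B3LYP-D3(BJ)/def2-SVP. For this step the calculation gives a barrier of 24.2 kcal/mol at B3LYP-D3(BJ)/def2-TZVP//B3LYP-D3(BJ)/def2-SVP in the gas phase, in free energy (harmonic, 1 M), above the reactant at its lowest located minimum. The path ends with a reaction energy of -20.0 kcal/mol at B3LYP-D3(BJ)/def2-TZVP//B3LYP-D3(BJ)/def2-SVP in the gas phase, in free energy (harmonic, 1 M), between the reactant and the product, each at its lowest located minimum. For steps of this kind the more reliable ωB97M-V/def2-TZVP puts the reaction energy about 6 kcal/mol lower than B3LYP-D3(BJ)/def2-TZVP does, which would make it about -26 kcal/mol in free energy for this step.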